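Which bonds are made and broken in the step `C1C[C:7](=[O+:1][O-:9])C1.CC[SH:4]>>CC[S:4][C:7]1([O:1][OH:9])CCC1`, and what does the calculation give for it?

The step drawn here, read from left to right, is an addition of the S-H bond of a single thiol molecule across a carbonyl oxide, computed in the gas phase.

Two bonds have to be made, C7-S4 and O9-H4, and one has to be broken, S4-H4. The left side holds two molecules. The carbonyl oxide is built on a four-membered carbon ring: C7 is a ring atom with two ring methylene neighbours and a double bond to O1, O1 carries the formal positive charge, and the terminal O9 carries the formal negative charge. The thiol is ethanethiol, whose S4 bears an ethyl group and H4. The right side holds one molecule, a hydroperoxide. Its C7 bears S4, O1 and the two ring methylene carbons, and C7-O1 drops to a single bond. S4 links the ethyl group to C7. H4 passes from S4 to O9, which is the hydroxyl oxygen of the hydroperoxide group, and O1 and O9 carry no formal charge.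

A reaction energy is the difference between the separate, relaxed molecules of the two sides; the energies are electronic, in the gas phase; one set of geometries, optimised at B3LYP-D3(BJ)/def2-SVP, serves both levels.

This step's reaction energy reads -51.1 kcal/mol at M06-2X/def2-TZVP and -50.0 kcal/mol at ωB97M-V/def2-TZVP: the reaction energy shifts by +1.1 kcal/mol.

Over 92 counted steps of this class, the shift has a median of +0.9 kcal/mol, eight of ten from +0.7 kcal/mol to +1.2 kcal/mol; this step, one of those counted, lies inside that span.

With a further step of this class in hand, the class's rule gives that step's reaction energy at ωB97M-V/def2-TZVP as the one at M06-2X/def2-TZVP plus 0.9 kcal/mol, usually to within 0.3 kcal/mol, that span's farthest reach from its median; what the margin covers is the shift's spread among the counted steps, not the error of either level.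

This step by the rule: -51.1 kcal/mol plus 0.9 kcal/mol comes to -50.2 kcal/mol, against -50.0 kcal/mol at ωB97M-V/def2-TZVP, a gap of 0.2 kcal/mol, inside the margin; the rule aside, 1.1 kcal/mol separates the value at M06-2X/def2-TZVP from the value at ωB97M-V/def2-TZVP.

How often such an estimate holds was counted on some computed cases of the class; for further cases it may hold less often.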